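We start at the reactant end of the path, with the left-hand structure on the board and every bond as drawn. The whole reaction, left to right, is `COc1ccc([C-:9]([CH:3]=[CH2:4])[N+:2]#[C:6]C)cc1>>COc1ccc([C:9]2=[CH:3][CH2:4][C:6](C)=[N:2]2)cc1`. As drawn, from left to right, this step is a 1,5-electrocyclisation of a C-vinyl nitrile ylide.

Let us read the left side atom by atom. C9 carries the formal negative charge and has three neighbours: the methoxyphenyl ring, C3 and N2. C3 is double-bonded to C4, and C4 is a methylene end. N2 carries the formal positive charge and is drawn with a triple bond to C6, and C6 bears a methyl group. So the chain of atoms runs C4, C3, C9, N2, C6, and its two ends are C4 and C6.

Now the right side. We see a five-membered ring, and the formal charges are gone. The ring holds one nitrogen and four carbons. C6-C4 forms and closes that ring; it is the one new bond drawn. C3-C4 drops to a single bond, and C9-C3 rises to a double bond. C6-N2 is drawn triple on the left and double on the right. C9 and N2 stay joined by a single line in both drawings. The methoxyphenyl ring and the methyl group stay where they are drawn, on C9 and on C6.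

We want numbers for this now, and two conventions go on the board. For the energies, barriers are counted from the minimum at the reactant end of the path; unless something else is named they are given in electronic energy, in the gas phase, at B3LYP-D3(BJ)/def2-SVP. For the bonds, by bond order is meant the Wiberg bond order in the IAO basis.

The atoms to watch are C4 and C6: 2% into the stretch of the path in which the bonds change, the electronic energy at B3LYP-D3(BJ)/def2-SVP in the gas phase stands at 7.3 kcal/mol above the minimum at the reactant end of the path; C6-C4 is 2.78 Å long (bond order 0.13).

Where does the transition state lie? The transition state comes at 33% of the stretch of the path in which the bonds change. How far has the bond change come there? Judged by how far the bond change has come at the transition state, 24% (under 40% early, over 60% late), the transition state is early; the per cent of the stretch says where it lies on the way, which is another measure. How high is the climb? The calculation gives an 11.3 kcal/mol barrier in electronic energy above the minimum at the reactant end of the path at B3LYP-D3(BJ)/def2-SVP in the gas phase. Alongside it stands an 8.8 kcal/mol barrier in electronic energy above the minimum at the reactant end of the path at ωB97M-V/def2-TZVP//B3LYP-D3(BJ)/def2-SVP in the gas phase.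

Where on the stretch is C6-C4 half changed? C6-C4 is half changed at 52% of the stretch of the path in which the bonds change. The path runs in one stage.

We stay with C6-C4: 74% into the stretch of the path in which the bonds change, the electronic energy at B3LYP-D3(BJ)/def2-SVP in the gas phase stands at 7.9 kcal/mol below the minimum at the reactant end of the path; C6-C4 is 1.95 Å long (bond order 0.79).

At 74% of that stretch the path is not yet at its end: the energy there lies 35.5 kcal/mol above the minimum at the product end of the path. The calculation finds a reaction energy of -43.4 kcal/mol in electronic energy between the minima at the two ends of the path at B3LYP-D3(BJ)/def2-SVP in the gas phase. On the same geometries the more reliable ωB97M-V/def2-TZVP gives this step a reaction energy of -52.3 kcal/mol.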